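Which bonds change in `c1ccc([N-:3][N+:6]#[CH:7])cc1.CC[C:1](C)=[CH2:2]>>CC[C@:1]1(C)[CH:7]=[N:6][N:3](c2ccccc2)[CH2:2]1`, how far have they come at the transition state, and what does the step cost?

On the left, N3 carries the phenyl group and is bonded to N6, and N6 is bonded to C7, which carries one hydrogen. On the other molecule, C1 carries a methyl group and an ethyl group, while C2 is a bare methylene end. As drawn, from left to right, this step is a 1,3-dipolar cycloaddition of a nitrile imine to an alkene. Partner A is `[CH:7]#[N+:6][N-:3]c1ccccc1`, which bears N3, N6 and C7, and partner B is `[CH2:2]=[C:1](C)CC`, which bears C1 and C2. C7-C1 and N3-C2 are the two bonds that form, C1-C2 drops to a single bond, C7-N6 drops from a triple to a double bond, and the product is a five-membered ring holding C1, C2, N3, N6 and C7.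

The forecaster reasoned that joining C7 to C1 would be the less favoured orientation. The forecaster expected an elevated barrier from that orientation. The forecaster expected C7-C1 to stay long and less developed at the transition state because C1 bears both alkyl groups. The forecaster reasoned that N3-C2 would be short and further along in bond order because it would form at the methylene end.

What does the saddle point look like? The optimised structure has C7-C1 at 2.29 Å and N3-C2 at 2.45 Å at the transition state. For the carbon-carbon contact, the forecast of 2.35 Å for C7-C1 came out 0.06 Å too long, which counts as a hit. The forecast of 2.20 Å for N3-C2 came out 0.25 Å too short. The finished ring has C7-C1 at 1.52 Å at the product end of the path and N3-C2 at 1.46 Å.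

The charges are IAO charges and the bond orders are of Wiberg's kind, in the IAO basis, at B3LYP-D3(BJ)/def2-SVP. On that scale, the saddle point has C7-C1 with a bond order of 0.25 at the transition state and N3-C2 with a bond order of 0.20. C7-C1 has covered 26% of the way to its product bond order, and N3-C2 has covered 20% of the way to its product bond order. The same point has a synchronicity of 0.88 at the transition state. The blind forecast that N3-C2 would be further along than C7-C1 at the transition state has the numbers leaning against it: they put C7-C1 ahead, though not by enough on every measure for a firm call. Inside the two partners, the structure has C1-C2 with a bond order of 1.65 at the transition state, C7-N6 with a bond order of 2.12 and N6-N3 with a bond order of 1.41. The saddle point is early, and the path has a single stage.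

Which orbital pair lies closest in energy between the partners? The gap from the HOMO of partner B to the LUMO of partner A at B3LYP-D3(BJ)/def2-SVP, 5.2 eV, is smaller than the gap from the HOMO of partner A to the LUMO of partner B at B3LYP-D3(BJ)/def2-SVP, 6.4 eV. The saddle point carries a net charge of -0.01 e on partner A at the transition state and a net charge of 0.01 e on partner B at the transition state.

How high is the step? Here the level is ωB97M-V/def2-TZVP//B3LYP-D3(BJ)/def2-SVP in the gas phase, energies are told in electronic energy and a barrier is measured from the separated molecules, save where something else is named. The calculation gives a 10.2 kcal/mol barrier in electronic energy above the separated molecules at ωB97M-V/def2-TZVP//B3LYP-D3(BJ)/def2-SVP in the gas phase. The blind forecast of 15.0 kcal/mol for the barrier in electronic energy above the separated molecules at ωB97M-V/def2-TZVP//B3LYP-D3(BJ)/def2-SVP in the gas phase came out 4.8 kcal/mol too high.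

What does it cost to bend each partner into shape? The electronic distortion energy of partner B at B3LYP-D3(BJ)/def2-SVP in the gas phase, 5.5 kcal/mol, is smaller than that of partner A, 11.7 kcal/mol. Bringing those bent shapes into contact yields an electronic interaction energy of -10.7 kcal/mol between the two distorted partners at the transition state at B3LYP-D3(BJ)/def2-SVP in the gas phase.

Where does the step end? It closes with a reaction energy of -67.5 kcal/mol in electronic energy between the separate, relaxed molecules of the two sides at ωB97M-V/def2-TZVP//B3LYP-D3(BJ)/def2-SVP in the gas phase.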